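Look at the two molecules as drawn before you think about any energy. In `CC(=O)[C:1]#[N+:5][O-:7]` the carbon C1 carries an acetyl group and is joined to N5, which bears a formal positive charge; O7 next to it bears the negative one. In `FC(F)(F)[CH:8]=[CH2:9]` the trifluoromethyl group stands on C8, while C9 is a plain methylene end. Which bonds must form? C1-C9 forms and O7-C8 forms, so a ring closes, and you arrive at `CC(=O)[C:1]1=[N:5][O:7][C@@H:8](C(F)(F)F)[CH2:9]1`, with the trifluoromethyl group on the carbon next to the ring oxygen. At the saddle point the reacting atoms form a ring of five atoms.

Now the question of the hour: how high is the barrier? And is there one number for it, or several? You need a convention to begin with: unless something else is named, an energy here is an electronic energy at ωB97M-V/def2-TZVP on geometries from B3LYP-D3(BJ)/def2-SVP in the gas phase, and a barrier is counted from the separated molecules. For the acetyl nitrile oxide and the alkene the calculation gives a barrier in electronic energy above the separated molecules at ωB97M-V/def2-TZVP//B3LYP-D3(BJ)/def2-SVP in the gas phase that comes to 9.5 kcal/mol.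

What happens as you change the kind of energy? Zero-point energy is the vibrational energy that a molecule keeps even in its ground vibrational state. With it included you get a barrier in electronic energy with zero-point energy above the separated molecules at ωB97M-V/def2-TZVP//B3LYP-D3(BJ)/def2-SVP in the gas phase that comes to 10.1 kcal/mol. The next kind yields a barrier in enthalpy above the separated molecules at ωB97M-V/def2-TZVP//B3LYP-D3(BJ)/def2-SVP in the gas phase that comes to 9.7 kcal/mol. Then comes the free energy, and here you meet a barrier in free energy (harmonic, 1 atm) above the separated molecules at ωB97M-V/def2-TZVP//B3LYP-D3(BJ)/def2-SVP in the gas phase that comes to 22.5 kcal/mol. As for the size of that move, going from electronic energy to free energy (harmonic, 1 atm) at B3LYP-D3(BJ)/def2-SVP in the gas phase raises the barrier, counted from the separated molecules, by 13.0 kcal/mol. Treat the low modes differently and you find a barrier in free energy (low modes after Grimme, 1 atm) above the separated molecules at ωB97M-V/def2-TZVP//B3LYP-D3(BJ)/def2-SVP in the gas phase that comes to 23.5 kcal/mol. Change the standard state as well and you have a barrier in free energy (low modes after Grimme, 1 M) above the separated molecules at ωB97M-V/def2-TZVP//B3LYP-D3(BJ)/def2-SVP in the gas phase that comes to 21.6 kcal/mol.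

What do other levels of theory say about the very same structures? Side by side, on the geometries optimised at B3LYP-D3(BJ)/def2-SVP, the saddle point's and those of the minima on both sides, the barrier in electronic energy above the separated molecules in the gas phase comes to 5.2 kcal/mol at B3LYP-D3(BJ)/def2-SVP, 5.4 kcal/mol at PBE0-D3(BJ)/def2-SVP, 10.4 kcal/mol at ωB97X-D/6-311+G(d,p) and 9.5 kcal/mol at ωB97M-V/def2-TZVP. Two of the shifts deserve a look. Set against B3LYP-D3(BJ)/def2-SVP, PBE0-D3(BJ)/def2-SVP//B3LYP-D3(BJ)/def2-SVP moves the barrier, counted from the separated molecules, by 0.2 kcal/mol, which counts as about the same, both in electronic energy in the gas phase. By contrast, set against B3LYP-D3(BJ)/def2-SVP, ωB97X-D/6-311+G(d,p)//B3LYP-D3(BJ)/def2-SVP raises the barrier, counted from the separated molecules, by 5.2 kcal/mol, both in electronic energy in the gas phase.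

And the medium? Going from the gas phase to the SMD (solvation model based on density) continuum model of toluene at B3LYP-D3(BJ)/def2-SVP, in electronic energy, moves the barrier, counted from the separated molecules, by 0.7 kcal/mol, which counts as about the same. Finally, going from the gas phase to the SMD (solvation model based on density) continuum model of acetonitrile at B3LYP-D3(BJ)/def2-SVP, in electronic energy, moves the barrier, counted from the separated molecules, by 0.3 kcal/mol, which counts as about the same.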